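`CC(C)C/[CH:4]=[CH:2]/[CH2:1][SiH:9](C)C>>CC(C)C[C@H:4]([CH:2]=[CH2:1])[SiH:9](C)C`

`C[SiH:9](C)[CH2:1]/[CH:2]=[CH:4]/C(=O)C(F)(F)F>>C[SiH:9](C)[C@H:4](C(=O)C(F)(F)F)[CH:2]=[CH2:1]`

One class holds both reactions shown: taken from left to right as drawn, either one is a 1,3-silyl shift of an allylsilane.

The isobutyl member and the trifluoroacetyl member share one reacting core: a silicon atom, Si9, carrying two methyl groups and a hydrogen, and a chain of three carbons, C1, C2 and C4. On the left-hand side of each reaction Si9 sits on C1, a methylene carbon; C1 is singly bonded to C2, and C2 is double-bonded to C4. On the right-hand side Si9 sits on C4, and C1 and C2 make up a terminal vinyl group, attached to C4 through C2. The right-hand side has the Si9-C4 bond, which the left-hand side lacks, and the Si9-C1 bond is gone. C1-C2 rises to a double bond and C2-C4 drops to a single bond. The one group changed is the group on C4: an isobutyl group in the isobutyl member, attached through its methylene carbon, and a trifluoroacetyl group in the trifluoroacetyl member, attached through its carbonyl carbon. On both sides of each reaction this group stands directly on C4, an atom whose bonds change.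

The four reaction energies are electronic energies, computed at B3LYP-D3(BJ)/def2-SVP; for both members the reaction energy is taken between the reactant and the product, each at its lowest located minimum, right-hand side less left-hand side; structures are not part of the comparison: reactants and products are the gas-phase ones in both media; lower means more negative or less positive, and a lower member is named only where the two differ by more than 1.0 kcal/mol.

Taken in the gas phase, the reaction energy is 3.2 kcal/mol in the isobutyl member's case and 3.7 kcal/mol in the trifluoroacetyl member's: a difference of 0.5 kcal/mol, too close to call.

For the reaction energy in a conductor-like polarizable continuum model of acetonitrile the calculation returns 3.2 kcal/mol for the isobutyl member and 4.5 kcal/mol for the trifluoroacetyl member; the two differ by 1.3 kcal/mol, with the isobutyl member the lower.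

The difference, the trifluoroacetyl member's reaction energy less the isobutyl member's, is itself a reaction energy: that of a formal exchange, the trifluoroacetyl member's reaction run forwards and the isobutyl member's run backwards.

Putting the conductor-like model of acetonitrile in place of the gas phase shifts the isobutyl member's reaction energy by 0.0 kcal/mol and the trifluoroacetyl member's by +0.8 kcal/mol: the difference goes from +0.5 kcal/mol to +1.3 kcal/mol, a change of 0.8 kcal/mol.

For this class the count runs over 241 pairs, which draw on 183 reactions: a reaction energy shifts by 0.1 kcal/mol in the median, a difference by 0.2 kcal/mol (sizes only); eight in ten differences change by 0.5 kcal/mol at most; 133 pairs can be ranked in the gas phase, and in the conductor-like model of acetonitrile the ranking is unchanged in 122, reversed in none and lost, as too close, in 11; this pair was itself counted.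

If the pair is a new one of this class, the difference in the gas phase is kept as the estimate in the conductor-like model of acetonitrile, with 0.5 kcal/mol either way covering eight cases out of ten; of the 133 ranked pairs the ranking survives in 122; here the difference is no steadier than a single reaction energy, whose median shift is 0.1 kcal/mol against 0.2 kcal/mol; agreement between the two settings is counted; the accuracy of the continuum model is a separate matter.

Carried over unchanged, this pair's difference would be off by 0.8 kcal/mol, outside the 0.5 kcal/mol allowed; no ranking can be given in the gas phase; in the conductor-like model of acetonitrile the isobutyl member is the lower.

How often such an estimate holds was counted on some computed cases of the class; for further cases it may hold less often.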